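`C/[C:7](N)=[N:4]/[C:5](C)=[C:2](\C)N`

How far apart do the two values for this barrier lie when an open chain closes to a ring, and what margin do I keep on a further step of its kind?

Start at the saddle point, where the reacting atoms C7, N4, C5 and C2 form a ring of four atoms. The step as drawn is `C/[C:7](N)=[N:4]/[C:5](C)=[C:2](\C)N>>C[C:7]1(N)[N:4]=[C:5](C)[C:2]1(C)N`. A class here gathers steps in which the same bonds change; in this step a carbon-carbon bond forms, a carbon-nitrogen single bond becomes a double bond, a carbon-carbon double bond becomes a single bond and a carbon-nitrogen double bond becomes a single bond; its fellow members are steps that start from one molecule, from a public data set, recomputed here. Membership goes by the changing bonds and by which of them share an atom, not by what else the molecule bears; the largest member has 10 non-hydrogen atoms.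

The reactant is an open chain with two double bonds joined through one single bond: C7 is doubly bonded to N4, N4 is singly bonded to C5, and C5 is doubly bonded to C2. C7 carries a methyl group and an amino group, C5 carries a methyl group, and C2 carries a methyl group and an amino group. N4 carries no hydrogen. The two ends of the chain are C7 and C2, and the new bond C7-C2 forms between them. C5-C2 drops to a single bond, C5-N4 rises to a double bond, and C7-N4 drops to a single bond. The product holds a four-membered ring: C7 and C2 now each bear a methyl group, an amino group and two single bonds within the ring, and C5 bears a methyl group.

One level throughout, B3LYP-D3(BJ)/def2-SVP, gas phase, geometries and harmonic frequencies included; in this class one molecule passes through the saddle point; each barrier is taken from the minimum at the reactant end of the path. No vibration is ever at rest; what all of them keep at absolute zero is the zero-point energy, and its change enters the barrier. This step's barrier goes from 48.2 kcal/mol in electronic energy to 46.9 kcal/mol with zero-point energy: by -1.3 kcal/mol. 190 steps of the class are counted: their median correction is -0.9 kcal/mol, and four of five run from -1.7 kcal/mol to -0.4 kcal/mol; this step's correction lies inside that range. With 0.9 kcal/mol taken off, the electronic barrier met the barrier with zero-point energy within 0.8 kcal/mol in at least four of five counted steps; the same serves for a further step of the class. Here: 47.3 kcal/mol with the median correction, 46.9 kcal/mol by the calculation: 0.4 kcal/mol apart, inside the margin.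

How often such an estimate holds was counted on some computed cases of the class; for further cases it may hold less often.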